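Look at the drawn structure first, `C1CCC([C:6]([CH2:4][O:2][CH:3]=[CH2:9])=[CH2:7])C1`. What sits on the reacting atoms? C6 carries a cyclopentyl ring and stands between the methylene C4 and the terminal methylene C7. O2 links C4 to the vinyl group made of C3 and C9, and that vinyl end bears only hydrogens. Now follow the change to `C1CCC([C:6](=[CH2:4])[CH2:7][CH2:9][CH:3]=[O:2])C1`. C9-C7 forms and O2-C4 breaks. C3-O2 rises to a double bond, the aldehyde, and C4-C6 rises to a double bond as well. C9-C3 drops to a single bond, and C6-C7 drops to a single bond. At the saddle point the reacting atoms form a ring of six atoms, in the boat shape.

How high would you put the climb with no computer at hand? The forecaster reasoned that C6 takes no part in the forming or the breaking bond, so that its ring should push only weakly. It reasoned that the bare vinyl end would leave the barrier close to that of the unsubstituted parent. The forecaster thought that the boat shape would add a penalty over a chair through eclipsing between the two fragments and a contact that it mistakenly placed between the termini rather than between the central atoms C3 and C6. For the reaction energy, the forecaster argued that trading a carbon-oxygen single bond and a carbon-carbon pi bond for a carbon-carbon single bond and a carbon-oxygen pi bond should release much energy. It expected the alkene at C6 to add some further gain.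

Before any energy, the convention: the level is ωB97M-V/def2-TZVP//B3LYP-D3(BJ)/def2-SVP in the gas phase and the energies are given in electronic energy, unless something else is named; a barrier is counted from the reactant at its lowest located minimum. For this saddle point the calculation finds a barrier of 38.7 kcal/mol in electronic energy above the reactant at its lowest located minimum at ωB97M-V/def2-TZVP//B3LYP-D3(BJ)/def2-SVP in the gas phase. The blind forecast of 34.0 kcal/mol for the barrier in electronic energy above the reactant at its lowest located minimum at ωB97M-V/def2-TZVP//B3LYP-D3(BJ)/def2-SVP in the gas phase lies 4.7 kcal/mol under the calculated value. On the energy between the two sides, the blind forecast of -19.0 kcal/mol for the reaction energy in electronic energy between the separate, relaxed molecules of the two sides at ωB97M-V/def2-TZVP//B3LYP-D3(BJ)/def2-SVP in the gas phase lies 2.5 kcal/mol under the calculated value.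

What do other levels make of the same geometries? Side by side, on the geometries optimised at B3LYP-D3(BJ)/def2-SVP, the saddle point's and those of the minima on both sides, the barrier in electronic energy above the reactant at its lowest located minimum in the gas phase comes to 32.1 kcal/mol at B3LYP-D3(BJ)/def2-SVP, 39.2 kcal/mol at M06-2X/6-311+G(d,p), 39.7 kcal/mol at M06-2X/6-31G(d), 35.7 kcal/mol at PBE0-D3(BJ)/def2-SVP and 38.7 kcal/mol at ωB97M-V/def2-TZVP. Against the geometry's own level, going from B3LYP-D3(BJ)/def2-SVP to PBE0-D3(BJ)/def2-SVP//B3LYP-D3(BJ)/def2-SVP, in electronic energy in the gas phase, raises the barrier, counted from the reactant at its lowest located minimum, by 3.5 kcal/mol. Next, going from B3LYP-D3(BJ)/def2-SVP to M06-2X/6-311+G(d,p)//B3LYP-D3(BJ)/def2-SVP, in electronic energy in the gas phase, raises the barrier, counted from the reactant at its lowest located minimum, by 7.0 kcal/mol. With the other basis set, going from B3LYP-D3(BJ)/def2-SVP to M06-2X/6-31G(d)//B3LYP-D3(BJ)/def2-SVP, in electronic energy in the gas phase, raises the barrier, counted from the reactant at its lowest located minimum, by 7.6 kcal/mol.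

And the medium? For acetonitrile, going from the gas phase to a conductor-like polarizable continuum model of acetonitrile at B3LYP-D3(BJ)/def2-SVP, in electronic energy, lowers the barrier, counted from the reactant at its lowest located minimum, by 1.5 kcal/mol, and going from the gas phase to the SMD (solvation model based on density) continuum model of acetonitrile at B3LYP-D3(BJ)/def2-SVP, in electronic energy, lowers the barrier, counted from the reactant at its lowest located minimum, by 1.4 kcal/mol. For toluene, going from the gas phase to a conductor-like polarizable continuum model of toluene at B3LYP-D3(BJ)/def2-SVP, in electronic energy, moves the barrier, counted from the reactant at its lowest located minimum, by 0.8 kcal/mol, which counts as about the same, and going from the gas phase to the SMD (solvation model based on density) continuum model of toluene at B3LYP-D3(BJ)/def2-SVP, in electronic energy, moves the barrier, counted from the reactant at its lowest located minimum, by 0.9 kcal/mol, which counts as about the same.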